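Study notes, a methyl-substituted ketene plus an aryl aldehyde, drawn with labels: `C[CH:8]=[C:2]=O.Fc1cc(F)cc([CH:7]=[O:9])c1>>C[C@H:8]1[C:2](=O)[O:9][C@H:7]1c1cc(F)cc(F)c1`.

Groups on the reacting atoms come first. On the ketene, C8 carries a methyl group and one hydrogen. Its neighbour C2 carries no substituent at all, only two double bonds, one to C8 and one to the unlabelled oxygen. On the aldehyde, C7 carries one hydrogen and the aryl ring, and O9 is the carbonyl oxygen with nothing else attached. That ring has a fluorine at both positions meta to C7, and neither fluorine stands next to the ring carbon that bears C7.

Atom count: every atom of both partners turns up in the product, and no hydrogen changes places, so this is a plain addition. Reading across the arrow, C8 ends up bonded to C7, and C2 ends up bonded to O9. The product is a lactone with a four-membered ring of three carbons and one oxygen. Read round, that ring runs C2, O9, C7, C8 and back to C2.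

The substituents stay where they were: the methyl group on C8, the aryl group on C7. Both of these carbons are drawn as stereocentres, each with one hydrogen. C2 keeps its unlabelled oxygen, now the lactone carbonyl, and O9 is now the ring oxygen. The methyl group, the aryl ring and the two fluorines keep all their bonds, so the whole change is confined to four atoms.

How high is the climb to the saddle point joining these two sides?

Energies are electronic, at B3LYP-D3(BJ)/def2-SVP; the barrier is counted from the complex of the two partners; each number in a solvent rests on single points at the gas-phase geometries and is set against the gas phase; 0.5 kcal/mol or less counts as about the same.

For this step the calculation gives a barrier of 24.3 kcal/mol in the gas phase.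

Acetonitrile leaves the barrier unchanged to the tenth of a kcal/mol in the conductor-like model and lowers it by 0.2 kcal/mol in SMD: both count as about the same as in the gas phase.

Toluene leaves the barrier unchanged to the tenth of a kcal/mol in the conductor-like model and lowers it by 0.2 kcal/mol in SMD: both count as about the same as in the gas phase.

Between the two solvents in the conductor-like model the barrier differs by 0.0 kcal/mol, which counts as about the same.

By charge is meant the IAO charge.

The labelled atoms are C8 and C2 of the ketene and C7 and O9 of the aldehyde; at them C8-C7 and C2-O9 form, and C8-C2 and C7-O9 each drop to a single bond.

At the transition state the labelled atoms bear 0.11 e less charge, signs aside, than at the reactant end of the path.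

In every 100 steps computed alike whose labelled atoms bear over 0.10 e less charge, signs aside, at the transition state, acetonitrile in the conductor-like model lowers the barrier in 31, raises it in 33 and leaves it about the same in 36: this step belongs to the 36 with about the same barrier; in SMD acetonitrile leaves this step's barrier about the same.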